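Which bonds have to be made and which broken in `COC(=O)c1ccc(/[N:9]=[CH:2]/[C:3](C(=O)OC)=[N+:8]=[N-:6])cc1>>COC(=O)c1ccc(-[n:9]2[cH:2][c:3](C(=O)OC)[n:8][n:6]2)cc1`? As drawn, from left to right, this step is a ring closure of an alpha-diazoimine to a 1,2,3-triazole. You have one bond to make, N9-N6, and as drawn no bond breaks outright. Everything else is a matter of bond order. Write the product's ring with alternating single and double bonds, and you can read it off: N9-C2 and C3-N8 each drop to a single bond and C2-C3 rises to a double bond. N8-N6 is drawn double in the reactant, and it stays in place as a bond of the new ring.

What do you have in the reactant? It is an open chain. C3 is the diazo carbon, doubly bonded to N8, which carries the formal positive charge. N8 is doubly bonded to N6, the terminal nitrogen, which carries the formal negative charge. C3 also bears a methyl ester group and is singly bonded to C2. C2 bears one hydrogen and is doubly bonded to N9, the imine nitrogen. N9 bears a benzene ring, and that ring has another methyl ester group in the para position.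

And what is new in the product? You now have a five-membered ring of N9, C2, C3, N8 and N6, closed by the new N9-N6 bond, and the formal charges are gone. N9 bears the benzene ring, C2 its hydrogen and C3 its ester group, while N8 and N6 bear no substituent. Gas phase, electronic energies, barriers from the reactant at its lowest located minimum; the geometries come from B3LYP-D3(BJ)/def2-SVP. The barrier of this step: 12.4 kcal/mol at M06-2X/def2-TZVP; 10.1 kcal/mol at ωB97M-V/def2-TZVP; the move, -2.3 kcal/mol. The 65 steps of its class computed alike show -2.4 kcal/mol in the median for that change, eight of ten between -3.0 kcal/mol and -1.9 kcal/mol: this step lies inside that span. Add the class's median to a barrier at M06-2X/def2-TZVP: in eight of ten or more of these steps the sum lay within 0.6 kcal/mol of the barrier at ωB97M-V/def2-TZVP; on a next step of the class allow for as much. On this step itself 12.4 kcal/mol with the median added gives 10.0 kcal/mol, 0.1 kcal/mol from the 10.1 kcal/mol at ωB97M-V/def2-TZVP: within that allowance; without the median added the miss is 2.3 kcal/mol; this step is itself among the 65 steps counted.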